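Three rings stand in a row here, a thiazolidinone, a pyrrole and a benzene ring, and your question, what it takes to swing the last one round, starts from how they are joined. `Cc1cc[c:5]([c:9](-[n:6]2[c:10]([CH3:2])cc([c:8]2[CH3:4])/C=C2/C(N(/C(S2)=N/C)C)=O)[cH:3]1)[O:1]C` The thiazolidinone carries a ring sulfur, a carbonyl, a methyl group on its ring nitrogen and a methyl imine, and its carbon beside the sulfur reaches the pyrrole through a double bond to a single methine carbon. The pyrrole nitrogen N6 holds the benzene ring directly, through a single bond to ring carbon C9.

The neural network potential OrbMol v2 provided both energies and geometries.

That single bond N6-C9 is the part that turns, carrying the whole benzene ring with it while the pyrrole and everything beyond it form the other half. Now look at the four ring carbons flanking it. Around N6-C9, C10 bears a methyl group, C8 bears a methyl group, C5 bears a methoxy group and C3 bears a hydrogen. A further methyl group sits on the benzene carbon next to C3, out of the way of the turn.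

The motion is a biaryl-type turn through the plane.

Keep the labels handy: H2 belongs to the methyl group on C10, H4 to the methyl group on C8, H3 to C3, and O1 is the methoxy oxygen. Going through the plane brings C10 past C3 and C8 past C5.

The potential approximates ωB97M-V with def2-TZVPD.

How far from the plane do the rings stand at each end, and how far in does the top of the path bring them? The twist about N6-C9 reads 8° at the saddle, against about 75° before the turn and about 80° after the turn. The torsion angle C10-N6-C9-C5 measures -175° at the saddle point. Which contacts tighten up there? At the saddle point, where C10 meets C3, H2···H3 is down to 1.83 Å. Where C8 passes C5, H4···O1 closes to 2.29 Å in the transition structure. Does the framework around the bond give way as well? N6-C9 runs from 1.42 Å before the turn to 1.45 Å in the transition structure and to 1.42 Å after the turn. Before the turn the angle C8-N6-C9 is 125°, at the saddle point 130°, after the turn 125°. And what does the whole passage cost?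

Numbers mean gas-phase electronic energy, counted from the starting form.

The turn takes a climb of 29.3 kcal/mol to the saddle point.

One starting conformer stands behind the barrier.

Do the two ends differ in energy? The end minus the start comes to 0.0 kcal/mol, and the two count as level.

A second flat form, C10 beside C5, was left out.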